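What happens, atom by atom, when ethanol meets this aldehyde with a furan ring?

Start with the groups at the reacting atoms, as they are drawn in `C[CH2:1][OH:4].c1coc(C[CH:5]=[O:8])c1>>C[CH:1]=[O:4].c1coc(C[CH2:5][OH:8])c1`. As drawn, from left to right, this step is an uncatalysed transfer of two hydrogens from an alcohol to a carbonyl group.

On the left stands ethanol, `C[CH2:1][OH:4]`. Its carbon C1 carries a methyl group, the hydroxyl oxygen O4 and the hydrogen H1, and O4 carries the hydrogen H4. On the right stands an aldehyde, `[O:8]=[CH:5]Cc1ccco1`. Its carbonyl carbon C5 is double-bonded to O8, bears one hydrogen and is joined to a methylene group. That methylene group links C5 to a furan ring, a five-membered ring with one oxygen.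

Now take the changes one hydrogen at a time. H1 leaves C1 and passes to C5: the H1-C1 bond breaks and the H1-C5 bond forms. H4 leaves O4 and passes to O8: the O4-H4 bond breaks and the H4-O8 bond forms. C1-O4 rises to a double bond in the aldehyde `CC=O`. C5-O8 drops to a single bond in the alcohol `OCCc1ccco1`.

All barriers rest on electronic energies from B3LYP-D3(BJ)/def2-SVP; the structures are the gas-phase ones throughout, and a solvent model is laid on them in single-point calculations; each barrier stands above the separated molecules. For this step the calculation gives a barrier of 17.7 kcal/mol in the gas phase and of 20.0 kcal/mol in a conductor-like polarizable continuum model of acetonitrile: the change of medium shifts the barrier by +2.3 kcal/mol. In the class as counted, 249 steps, the barrier shifts by a median of +2.4 kcal/mol, in eight of ten steps by +1.7 kcal/mol to +3.0 kcal/mol; this step is one of the counted; it lies within that span. Turning to a further step of this class, add 2.4 kcal/mol to its barrier in the gas phase to estimate the one in the conductor-like model of acetonitrile, in most cases within 0.7 kcal/mol, the farthest that the span runs from its median; the margin takes up the spread of the shift: how near a continuum model comes to a real solvent is another matter. On the present step 17.7 kcal/mol plus 2.4 kcal/mol comes out at 20.1 kcal/mol; the calculation in the conductor-like model of acetonitrile gives 20.0 kcal/mol; the two lie 0.1 kcal/mol apart, inside the margin; without the 2.4 kcal/mol of the rule the gap is 2.3 kcal/mol.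

How often such an estimate holds was counted on some computed cases of the class; for further cases it may hold less often.

B3LYP-D3(BJ)/def2-SVP puts this step's gas-phase barrier too low: on the same geometries ωB97M-V/def2-TZVP gives 25.8 kcal/mol.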